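`[Pd:3]([C@H:4]([CH2:6]c1nc(c2ncn(c2n1)[C@@H]1O[C@H](CO)[C@H](O)[C@H]1N)N)C(=O)OC)([Br:2])<-[C:1]1N(C=CN1c1c(C)cc(C)cc1C)c1c(C)cc(C)cc1C`

My organic partner is an aminopurine nucleoside, held on Pd3 through C4, the carbon with the methyl ester, while C6 next door carries the purine ring and H6. Here is the step. `[Pd:3]([C@H:4]([CH2:6]c1nc(c2ncn(c2n1)[C@@H]1O[C@H](CO)[C@H](O)[C@H]1N)N)C(=O)OC)([Br:2])<-[C:1]1N(C=CN1c1c(C)cc(C)cc1C)c1c(C)cc(C)cc1C>>[PdH:3]<-1(<-[CH:6](c2nc(N)c3ncn([C@@H]4O[C@H](CO)[C@H](O)[C@H]4N)c3n2)=[CH:4]1C(=O)OC)(<-[C:1]1N(C=CN1c1c(cc(cc1C)C)C)c1c(C)cc(cc1C)C)[Br:2]` What happens here is a beta-hydride elimination at palladium. What else sits on the metal? The ligands on Pd3 at the start include a dimesityl imidazolylidene carbene and bromide. Both geometries and energies were taken from the neural network potential OrbMol v2. The drawing leaves it out, but at the start H6 and C6 are already held by Pd3, an agostic contact. Which bonds change? As drawn, Pd3-H6 forms, and C6-H6 breaks; C6 joins Pd3 as part of the bound alkene. At the start C4 stands across Pd3 from C1, at the end the former H6 from Br2, and no rearranged form was examined.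

A forecaster was given the drawing, the kind of step and a note on the starting form, and no number. The forecaster reasoned that the agostic start, a roughly square-planar palladium alkyl, needed no ligand loss or rotation, and that H6 only had to slide from a bond held side-on into a true bond to Pd3, which pointed to a small barrier. It judged the bond from Pd3 to C4 weak, with the strongly donating carbene opposite, and it saw bromide opposite H6 as a weak partner that left room for a developing hydride. It thought that C6, next to the electron-poor fused ring, had a weakened bond to H6 and could take on alkene character. The alkene that formed, poor in electrons and conjugated with ester and ring, seemed able to accept electrons from palladium and repay part of the cost of the hydride, while the mesityl groups, mostly out of the plane, seemed to matter little. Losing the agostic contact and forming a strained hydride-alkene product led it to call the step slightly uphill. That profile suggested a late saddle point, with Pd3-H6 almost formed and C6-H6 well stretched.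

Now the calculation. I follow H6 first. At the start C6-H6 is 1.21 Å, at the saddle point 1.64 Å. On C6-H6 in the transition state the forecaster offered 1.50 Å, which is 0.14 Å too short. At the transition state Pd3-H6 is 1.56 Å, at the end 1.53 Å. For Pd3-H6 at the saddle point the guess stood at 1.60 Å, 0.04 Å too long. I move to the chain. At the start Pd3-C6 is 2.28 Å, at the transition state 2.20 Å. Pd3-C4 moves from 2.03 Å at the start to 2.13 Å at the saddle point and to 2.25 Å at the end. At the transition state C4-C6 comes to 1.41 Å; it is 1.48 Å at the start and 1.37 Å at the end. Then I check the other ligands. Pd3-Br2 runs from 2.44 Å through 2.50 Å at the saddle point to 2.55 Å. At the transition state Pd3-C1 is 2.03 Å; it is 2.07 Å at the start and 1.99 Å at the end. One angle remains. The angle C6-H6-Pd3 is 87° in the transition state and 68° at the end. How does the alkene sit? At the end the two groups on the bound alkene stand on one side of the double bond. OrbMol v2 was fitted to ωB97M-V/def2-TZVPD; a small network taught at this level on like steps corrected the electronic energies. Energy comes next. Energies are gas-phase electronic energy, counted from the first minimum. The step has to pass a 2.7 kcal/mol barrier. The barrier rests on a single starting conformer. For the barrier the forecast came to 5.0 kcal/mol, 2.3 kcal/mol too high. Where does the end lie? The end lies 1.7 kcal/mol below the start. On end minus start the forecaster offered 3.0 kcal/mol, which is 4.7 kcal/mol too high. Last, I weigh these numbers. One barrier of the step, forward or back, is near the error of the method. Zero-point energy is left out of the electronic energies, while a hydrogen moves in this step.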